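`[H]/N=[C:4]([O:3]O)/[CH:8]=[CH:2]\C`

As drawn, the reacting carbon C4 carries an imine nitrogen with its hydrogen and a hydroperoxide group, and the neighbouring C8 opens a propenyl chain, in the step `[H]/N=[C:4]([O:3]O)/[CH:8]=[CH:2]\C>>C[CH:2]([O:3]O)[CH:8]=[C:4]=N`. The class of this step gathers steps that start from one molecule, drawn from two public data sets and recomputed alike, in each of which, as here, a carbon-oxygen bond forms, a carbon-oxygen bond breaks, a carbon-carbon single bond becomes a double bond and a carbon-carbon double bond becomes a single bond. In the steps of one class the same bonds change and the same ones share an atom; the members have at most 10 non-hydrogen atoms. The carbon chain of the reactant runs from C4 through the alkene carbons C8 and C2, each with one hydrogen, to the methyl group on C2. O3 is the oxygen of the hydroperoxide group bonded to C4, and the second oxygen of that group holds the hydroxyl hydrogen. The reacting atoms are C2, O3, C4 and C8, and at the saddle point they form a ring of four atoms. In the step a new bond C2-O3 forms and C4-O3 breaks, so the hydroperoxide group moves from one end of the three-carbon stretch to the other. C8-C2 drops to a single bond and C4-C8 rises to a double bond. The product `C[CH:2]([CH:8]=[C:4]=N)[O:3]O` is a ketenimine: C4 now bears no oxygen and has double bonds to both C8 and the nitrogen, while C2 bears the hydroperoxide group, the methyl group and one hydrogen. Geometries from B3LYP-D3(BJ)/def2-SVP; on them electronic energies in the gas phase, barriers from the minimum at the reactant end of the path. Between B3LYP-D3(BJ)/def2-SVP and ωB97M-V/def2-TZVP this step's barrier moves by +2.5 kcal/mol: from 58.3 kcal/mol to 60.8 kcal/mol. For that change the class's median is +0.7 kcal/mol over 302 steps computed alike; eight of ten lie between -1.5 kcal/mol and +4.4 kcal/mol; this step lies inside that span. The class moves by +0.7 kcal/mol in the median, by less than its allowance; on a single step the median may help or not; what carries over to a next step computed alike is the barrier at B3LYP-D3(BJ)/def2-SVP plus the class's median, with an allowance of 3.7 kcal/mol, as an estimate of the barrier at ωB97M-V/def2-TZVP: it held in eight of ten or more of these steps. Left as it stands, this step's 58.3 kcal/mol at B3LYP-D3(BJ)/def2-SVP lies 2.5 kcal/mol from its barrier at ωB97M-V/def2-TZVP; the class's median added gives a sum of 59.0 kcal/mol, 1.8 kcal/mol away: within the allowance. The 302 steps counted include this step.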